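What does exchanging the dimethylcarbamoyl group of the aldehyde for a 4-pyridyl group do to the barrier of this ring closure?

The reaction as drawn for the dimethylcarbamoyl member is `O=C[C:3]([CH:5]=[CH2:2])=[CH2:7].CN(C)C(=O)C[CH:6]=[O:4]>>CN(C)C(=O)C[C@@H:6]1[CH2:2][CH:5]=[C:3](C=O)[CH2:7][O:4]1`. The diene `[CH2:2]=[CH:5][C:3](=[CH2:7])C=O` has a formyl group on C3, and its ends C2 and C7 carry only hydrogens. The aldehyde `CN(C)C(=O)C[CH:6]=[O:4]` reacts through C6 and O4, and C6 carries a methylene that bears the dimethylcarbamoyl group. In the other member the aldehyde is `[O:4]=[CH:6]Cc1ccncc1`, with the 4-pyridyl group on that same methylene. The changed group stands one atom away from C6 and gains no bond itself. Two bonds form, C2-C6 and C7-O4, while C6-O4, C2-C5 and C3-C7 drop to single bonds, C3-C5 rises to a double bond, and a six-membered ring closes.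

The forecaster reasoned that the dimethylcarbamoyl group would pull on C6 through the methylene more strongly than the 4-pyridyl group. That pull should make C6 more electrophilic and should lower the pi-star orbital of the carbonyl. The pyridine ring might offer dispersion, but the forecaster judged that the stronger pull would count for more. The forecaster expected the dimethylcarbamoyl member to have the lower barrier, and it guessed a definite gap between the two.

Unless something else is named, an energy here is an electronic energy at ωB97M-V/def2-TZVP on geometries from B3LYP-D3(BJ)/def2-SVP in the gas phase and a barrier is counted from the separated molecules. Each member's transition state is the endo one; the exo paths are not compared here. The blind forecast that the dimethylcarbamoyl member would have the lower barrier does not hold: the barrier in electronic energy above the separated molecules at ωB97M-V/def2-TZVP//B3LYP-D3(BJ)/def2-SVP in the gas phase for the dimethylcarbamoyl member, 21.1 kcal/mol, is higher than that for the 4-pyridyl member, 19.3 kcal/mol. For the exchange itself, the barrier in electronic energy above the separated molecules at ωB97M-V/def2-TZVP//B3LYP-D3(BJ)/def2-SVP in the gas phase of the 4-pyridyl member lies 1.8 kcal/mol below that of the dimethylcarbamoyl member. On the size of the gap, the blind forecast of 1.5 kcal/mol for the gap by which the dimethylcarbamoyl member would lie below the other, both barriers taken in electronic energy above the separated molecules at ωB97M-V/def2-TZVP//B3LYP-D3(BJ)/def2-SVP in the gas phase, came out 3.3 kcal/mol too large.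

The transition states come next. By bond order is meant the Wiberg bond order in the IAO basis, at B3LYP-D3(BJ)/def2-SVP. C6 carries the side chain. The bond to ask about is C2-C6, and then C7-O4. The two members are about the same in the mean share of their change in bond order that the two forming bonds have made, the share of its change in bond order that C2-C6 has made, the share of its change in bond order that C7-O4 has made and the synchronicity, all at the transition state. As for the position of the saddle point on the path, the transition state is central in both members.

The two products are `CN(C)C(=O)C[C@@H]1CC=C(C=O)CO1` and `O=CC1=CC[C@H](Cc2ccncc2)OC1`. The reaction energy in electronic energy between the separate, relaxed molecules of the two sides at ωB97M-V/def2-TZVP//B3LYP-D3(BJ)/def2-SVP in the gas phase for the dimethylcarbamoyl member, -33.2 kcal/mol, and that for the 4-pyridyl member, -33.0 kcal/mol, are about the same.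

Back at the barriers, the barrier in electronic energy above the separated molecules at B3LYP-D3(BJ)/def2-SVP in the gas phase for the 4-pyridyl member, 12.8 kcal/mol, is lower than that for the dimethylcarbamoyl member, 15.9 kcal/mol.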